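In `CC(=O)/[CH:8]=[CH:5]/[CH:7]=[CH2:1].CCOC[CH:9]=[O:6]>>CCOC[C@H:9]1[C@@H:8](C(C)=O)[CH:5]=[CH:7][CH2:1][O:6]1`, the carbon chain C8, C5, C7, C1 of the first molecule carries an acetyl group on C8 and stops at C1 in a methylene end. The second molecule is an aldehyde: C9 bears an ethoxymethyl group and one hydrogen, and O6 is its carbonyl oxygen. As drawn, from left to right, this step is a hetero-Diels-Alder reaction of a diene with a heterodienophile. Two bonds form, C8-C9 and C1-O6, and they close a ring of six atoms in the product as drawn. The acetyl group and the ethoxymethyl group then stand on neighbouring ring atoms, C8 and C9. C9-O6 drops to a single bond, C8-C5 drops to a single bond, C7-C1 drops to a single bond, and C5-C7 rises to a double bond.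

The saddle point of this step was optimised at B3LYP-D3(BJ)/def2-SVP; it is endo, with the acetyl carbonyl group s-trans to the C8-C5 double bond, and its reacting atoms form a ring of six atoms. The minima on both sides were optimised at that level as well, and each other level in this paragraph is a single point on those geometries. How high is the barrier at the geometry's own level, and what do the other levels give for this saddle point? Energies are given in electronic energy at B3LYP-D3(BJ)/def2-SVP in the gas phase and a barrier is counted from the separated molecules, unless something else is named. The geometry's own level yields a barrier that comes to 16.3 kcal/mol above the separated molecules, in electronic energy at B3LYP-D3(BJ)/def2-SVP in the gas phase. The first single-point level yields a barrier that comes to 17.7 kcal/mol above the separated molecules, in electronic energy at M06-2X/6-31G(d)//B3LYP-D3(BJ)/def2-SVP in the gas phase. The second single-point level yields a barrier that comes to 23.0 kcal/mol above the separated molecules, in electronic energy at ωB97M-V/def2-TZVP//B3LYP-D3(BJ)/def2-SVP in the gas phase.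

Now the reaction energies, in the same order of levels. The geometry's own level assigns the step a reaction energy of -25.6 kcal/mol between the separate, relaxed molecules of the two sides, in electronic energy at B3LYP-D3(BJ)/def2-SVP in the gas phase. The first single point assigns it a reaction energy of -32.2 kcal/mol between the separate, relaxed molecules of the two sides, in electronic energy at M06-2X/6-31G(d)//B3LYP-D3(BJ)/def2-SVP in the gas phase. The second single point assigns it a reaction energy of -25.8 kcal/mol between the separate, relaxed molecules of the two sides, in electronic energy at ωB97M-V/def2-TZVP//B3LYP-D3(BJ)/def2-SVP in the gas phase.

How far does each single-point barrier stand from the barrier at the geometry's own level? From B3LYP-D3(BJ)/def2-SVP to M06-2X/6-31G(d)//B3LYP-D3(BJ)/def2-SVP the barrier, counted from the separated molecules, rises by 1.4 kcal/mol; both barriers are in electronic energy in the gas phase. For the second single-point level, from B3LYP-D3(BJ)/def2-SVP to ωB97M-V/def2-TZVP//B3LYP-D3(BJ)/def2-SVP the barrier, counted from the separated molecules, rises by 6.7 kcal/mol; both barriers are in electronic energy in the gas phase.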